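Look at `C/[CH:5]=[CH:3]\[NH:9][C:4](N)=O>>[H]/[N:9]=[CH:3]/[C@H:5](C)[C:4](N)=O` and read off what sits at the reacting atoms: C5 carries a methyl group and one hydrogen, C3 carries one hydrogen, N9 carries one hydrogen, and C4 is a carbonyl carbon with an oxygen and an amino group on it. A class here gathers steps in which the same bonds change; in this step a carbon-carbon bond forms, a carbon-nitrogen bond breaks, a carbon-nitrogen single bond becomes a double bond and a carbon-carbon double bond becomes a single bond; its fellow members are steps that start from one molecule, from two public data sets, recomputed here. Of a structure only the changing bonds, and which of them have an atom in common, decide on membership; 10 non-hydrogen atoms is the largest member's size.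

What is the reactant, then? It is a urea with a propenyl group on one nitrogen: C3 and C5 are the two alkene carbons, and N9 links C3 to the carbonyl carbon C4. Is a ring drawn anywhere? Neither molecule holds one as drawn, and neither carries a formal charge. Count the atoms on both sides and you find the same set: the product is an isomer of the reactant.

Which bonds change? C4-C5 forms and N9-C4 breaks. N9-C3 rises to a double bond, and C3-C5 drops to a single bond. At the saddle point the reacting atoms form a ring of four atoms, with C5, C4, N9 and C3 in that order round it.

And what is new in the product? It is an imine joined to a primary amide: N9 now bears its hydrogen and a double bond to C3, and C5, drawn as a stereocentre, now bears the amide carbon C4.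

In this class one molecule passes through the saddle point; its barriers here are measured from the minimum at the reactant end of the path, at B3LYP-D3(BJ)/def2-SVP, on that level's own geometries and harmonic frequencies, the gas ideal at 1 atm, 298.15 K. Zero-point energy, thermal enthalpy and entropy all change on the way up; the first two changes, and minus the temperature times the third, make the electronic barrier a free energy of activation. For this step the calculation gives 71.6 kcal/mol in electronic energy and 69.8 kcal/mol in free energy: its correction is -1.8 kcal/mol. Among 194 steps of this class the correction runs from -3.4 kcal/mol to -0.6 kcal/mol in four cases of five, with -1.7 kcal/mol as its median; the step told here lies inside that range. With only the electronic barrier of a further step in hand: take off 1.7 kcal/mol, keep 1.7 kcal/mol as margin; at least four of five counted steps lay inside. Applied here the rule yields 69.9 kcal/mol, the calculation 69.8 kcal/mol; that leaves 0.1 kcal/mol, which is inside the margin.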